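`N#Cc1cccc([C:5]2=[C:6](C(F)(F)F)[CH2:3][N:8]=[N:7][CH2:4]2)c1>>N#Cc1cccc([C:5]([C:6](C(F)(F)F)=[CH2:3])=[CH2:4])c1.[N:8]#[N:7]`

`CC(C)[C:5]1=[C:6](C(F)(F)F)[CH2:3][N:8]=[N:7][CH2:4]1>>CC(C)[C:5]([C:6](C(F)(F)F)=[CH2:3])=[CH2:4].[N:8]#[N:7]`

As drawn, from left to right, either reaction is a retro-Diels-Alder loss of dinitrogen from a 3,6-dihydropyridazine to a diene.

The ring is common to the 3-cyanophenyl member and the isopropyl member: each reactant is a six-membered ring of four carbon atoms and two adjacent nitrogen atoms. N7 and N8 are doubly bonded to each other. N7 is attached to the methylene carbon C4 and N8 to the methylene carbon C3. C4 is attached to C5, C3 is attached to C6, and C5 and C6 are joined by the ring's carbon-carbon double bond. C6 carries a trifluoromethyl group in both members. In both reactions the two bonds C3-N8 and C4-N7 break and the ring opens; as drawn, no new bond joins atoms that were apart. N7-N8 rises to a triple bond, C3-C6 and C5-C4 each rise to a double bond, and C6-C5 drops to a single bond. The one group that is changed stands on C5: a 3-cyanophenyl group in the 3-cyanophenyl member, with the cyano group meta to the ring carbon attached to C5, and an isopropyl group in the isopropyl member, attached through its central carbon. C5 neither gains nor loses a bonded neighbour, its two ring bonds change order, and it stands next to C4, an atom of a breaking bond. The products are dinitrogen and an open-chain diene with C3 and C4 as its two methylene ends.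

The kind of energy and the medium stay the same throughout: electronic energy, in the gas phase; each structure is the one optimised at B3LYP-D3(BJ)/def2-SVP, whatever the level of its energy; two barriers that lie 1.0 kcal/mol or less apart count as too close to call; both members' barriers are counted from the reactant at its lowest located minimum.

The barriers at M06-2X/def2-TZVP are 11.4 kcal/mol for the 3-cyanophenyl member and 12.3 kcal/mol for the isopropyl member: 0.9 kcal/mol apart, and so too close to call.

The 3-cyanophenyl member comes to a barrier of 12.5 kcal/mol at ωB97M-V/def2-TZVP, the isopropyl member to one of 13.6 kcal/mol: the 3-cyanophenyl member has the lower one, by 1.1 kcal/mol.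

Set against M06-2X/def2-TZVP, ωB97M-V/def2-TZVP moves the 3-cyanophenyl member's barrier by +1.1 kcal/mol and the isopropyl member's by +1.3 kcal/mol; the gap, the isopropyl member's barrier less the 3-cyanophenyl member's, goes from +0.9 kcal/mol to +1.1 kcal/mol: a move of 0.2 kcal/mol.

Across 315 counted pairs of 253 reactions in this class, a single barrier moves by a median of 1.1 kcal/mol, the gap of a pair by a median of 0.2 kcal/mol, signs left aside; eight of ten gaps keep within 0.3 kcal/mol; the order that is called at M06-2X/def2-TZVP, in 146 pairs, stands at ωB97M-V/def2-TZVP in 133, is turned round in none and is too close to call in 13; this pair is among those counted.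

With a further pair of the class in view, the estimate of the gap at ωB97M-V/def2-TZVP is the gap at M06-2X/def2-TZVP, to within 0.3 kcal/mol in eight cases of ten; a single barrier is another matter: its median move, 1.1 kcal/mol, is at least twice the gap's, 0.2 kcal/mol; what is counted is how the change of level carries through a pair, not the error of either level.

This pair's gap moves by 0.2 kcal/mol, within the 0.3 kcal/mol that eight of ten keep; the order of the two is too close to call at M06-2X/def2-TZVP and called at ωB97M-V/def2-TZVP, with the 3-cyanophenyl member the lower.

How often such an estimate holds was counted on some computed cases of the class; for further cases it may hold less often.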